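The bonds to be made or changed in `N[C:1](O)=[O:5].C[CH:2]=[CH2:3]>>C[CH:2]1[O:5][C:1](N)(O)[CH2:3]1` are C3-C1 and C2-O5 on the one hand, C2-C3 and C1-O5 on the other. This step is classed by the bonds that change in it: a carbon-carbon bond forms, a carbon-oxygen bond forms, a carbon-carbon double bond becomes a single bond and a carbon-oxygen double bond becomes a single bond; the other members are steps that start from two molecules, taken from a public data set and computed anew, that share this pattern. The class takes in which changing bonds share an atom and leaves out all else in a structure; in size the members go up to 10 non-hydrogen atoms.

One molecule is carbamic acid, `N[C:1](=[O:5])O`, whose carbonyl carbon C1 carries an amino group and a hydroxyl group besides its double bond to the oxygen O5. The other is propene, `[CH2:3]=[CH:2]C`, in which C2 bears the methyl group and one hydrogen and is doubly bonded to the terminal methylene carbon C3. The new bond C3-C1 joins the methylene end of the alkene to the carbonyl carbon, and the new bond C2-O5 joins the methyl-bearing carbon to the carbonyl oxygen. C2-C3 drops to a single bond, and C1-O5 drops to a single bond. At the saddle point the reacting atoms C1, C2, C3 and O5 form a ring of four atoms. The product, `C[CH:2]1[CH2:3][C:1](N)(O)[O:5]1`, is an oxetane, a four-membered ring of one oxygen and three carbons, in which C1 now bears the amino and hydroxyl groups with single bonds alone, C2 bears the methyl group and one hydrogen, and C3 is a ring methylene.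

Counted from the separated molecules: electronic energies, gas phase, geometries from B3LYP-D3(BJ)/def2-SVP throughout. 63.1 kcal/mol at M06-2X/def2-TZVP, 61.5 kcal/mol at ωB97M-V/def2-TZVP: this step's barrier moves by -1.6 kcal/mol between the two. In its class, 193 steps computed alike, the same change comes to -1.5 kcal/mol in the median and to between -2.3 kcal/mol and -0.9 kcal/mol in eight of ten: this step lies inside that span. What carries over to a next step computed alike is the barrier at M06-2X/def2-TZVP plus the class's median, with an allowance of 0.8 kcal/mol, as an estimate of the barrier at ωB97M-V/def2-TZVP: of the steps counted, eight of ten or more bear that out. If nothing is added, this step's barrier at M06-2X/def2-TZVP is 1.6 kcal/mol off the one at ωB97M-V/def2-TZVP; adding the median gives 61.6 kcal/mol and leaves 0.1 kcal/mol: within the allowance. This step is itself among the 193 steps counted.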